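I start with what is drawn. The reactant `CO[C:8]1=[CH:9][C:2](=O)[C@@H:7]1C1OCCO1` has a four-membered ring with a carbonyl group in it. I go round that ring atom by atom. C2 carries the carbonyl oxygen. C7 sits next to C2 and carries one hydrogen and a dioxolane ring. C8 sits next to C7 and carries the methoxy group. C9 lies between C8 and C2 and carries one hydrogen. The ring double bond runs between C8 and C9.

What has to change? The whole step is `CO[C:8]1=[CH:9][C:2](=O)[C@@H:7]1C1OCCO1>>CO/[C:8]([CH:9]=[C:2]=O)=[CH:7]\C1OCCO1`. The C2-C7 bond breaks. I commit to that as the one bond lost. C2-C9 rises to a double bond, and that gives the ketene unit. C8-C7 rises to a double bond. C9-C8 drops to a single bond. No pair of atoms gets a new bond. So the four-membered ring opens into a chain.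

Where is the fork? The bonds that change are the same on both paths. Only the geometry of the resulting C8-C7 double bond differs. The Z-alkene path ends in `CO/[C:8]([CH:9]=[C:2]=O)=[CH:7]\C1OCCO1`. The E-alkene path ends in `CO/[C:8]([CH:9]=[C:2]=O)=[CH:7]/C1OCCO1`. In the Z-alkene the dioxolane ring stands on the same side of the C8-C7 double bond as the methoxy group. In the E-alkene it stands on the same side as C9.

What would one expect from the structures alone? The forecaster reasoned that the dioxolane group would turn outward on the way to the Z-alkene. It reasoned that the same group would turn inward on the way to the E-alkene. The forecaster argued that an inward group would have to pass close to the carbonyl oxygen and the forming ketene while C2-C7 was still partly intact. It thought that this passage would push the transition state up. It judged that any pull of the acetal carbon toward inward rotation would be weak. The forecaster expected that the Z-alkene path would have the lower barrier. It guessed a size for the gap as well.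

What follows is electronic energy at ωB97M-V/def2-TZVP on geometries from B3LYP-D3(BJ)/def2-SVP in the gas phase wherever nothing else is named, with each barrier counted from the reactant at its lowest located minimum. The blind forecast that the Z-alkene path would have the lower barrier holds: the barrier in electronic energy above the reactant at its lowest located minimum at ωB97M-V/def2-TZVP//B3LYP-D3(BJ)/def2-SVP in the gas phase on the Z-alkene path, 27.6 kcal/mol, is lower than that on the E-alkene path, 29.5 kcal/mol. As for the size, the blind forecast of 3.0 kcal/mol for the gap by which the Z-alkene path would lie below the other, both barriers taken in electronic energy above the reactant at its lowest located minimum at ωB97M-V/def2-TZVP//B3LYP-D3(BJ)/def2-SVP in the gas phase, came out 1.1 kcal/mol too large, which counts as a hit.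

I commit to the verdict now. The Z-alkene path is favoured over the E-alkene path, of the paths computed. For the exact distance between the two paths, The barrier in electronic energy above the reactant at its lowest located minimum at ωB97M-V/def2-TZVP//B3LYP-D3(BJ)/def2-SVP in the gas phase of the E-alkene path lies 1.9 kcal/mol above that of the Z-alkene path.

What sets the two transition states apart? I take the charges and the position on the path next. The charges are IAO charges and the bond orders are of Wiberg's kind, in the IAO basis, at B3LYP-D3(BJ)/def2-SVP. On the position, the transition state is late in both paths. I look at the two ends of the breaking bond. At the ketene end, the charge on C2 at the E-alkene transition state, 0.44 e, is more positive than that at the Z-alkene transition state, 0.41 e. At the end that carries the dioxolane ring, the charge on C7 at the E-alkene transition state, -0.32 e, is more negative than that at the Z-alkene transition state, -0.29 e.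

What about the end points of the two paths? The reaction energy in electronic energy between the separate, relaxed molecules of the two sides at ωB97M-V/def2-TZVP//B3LYP-D3(BJ)/def2-SVP in the gas phase on the E-alkene path, 4.2 kcal/mol, is lower than that on the Z-alkene path, 7.8 kcal/mol.

One question remains. How do the barriers look with the method that gave the geometries? The barrier in electronic energy above the reactant at its lowest located minimum at B3LYP-D3(BJ)/def2-SVP in the gas phase on the E-alkene path, 26.5 kcal/mol, is higher than that on the Z-alkene path, 24.7 kcal/mol.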